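How far along its path does the saddle point of this azide and alkene step lie, and does it stand where the others of its class stand?

Let us begin with the groups at the reacting atoms, as the drawing gives them: `Clc1ccc([N:9]=[N+:6]=[N-:3])cc1.C[C:8]1=[CH:5]C1>>C[C@:8]12C[C@H:5]1[N:9](c1ccc(Cl)cc1)[N:6]=[N:3]2`. The step drawn here, read from left to right, is a 1,3-dipolar cycloaddition of an azide to an alkene.

The azide is `Clc1ccc([N:9]=[N+:6]=[N-:3])cc1`. Its chain of three nitrogens runs N9, N6, N3. N9 carries the aryl group, a benzene ring with a chlorine para to N9. N6 is the central nitrogen and bears the formal positive charge. N3 is the terminal nitrogen, bears the formal negative charge and has no substituent.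

The alkene is `C[C:8]1=[CH:5]C1`, a cyclopropene. Its double bond runs between C8 and C5, and both atoms belong to a ring of three carbons, closed by a methylene group bonded to each of them. C8 bears a methyl group and no hydrogen. C5 bears one hydrogen and no other substituent. The two ends of the double bond therefore differ as drawn, and so do the two ends of the azide: one carries the aryl group, the other nothing.

Now follow these atoms into the product, `C[C@:8]12C[C@H:5]1[N:9](c1ccc(Cl)cc1)[N:6]=[N:3]2`. Two new bonds form. N9-C5 joins the aryl-bearing nitrogen to the hydrogen-bearing carbon, and N3-C8 joins the terminal nitrogen to the methyl-bearing carbon. No bond among the reacting atoms breaks. C5-C8 drops to a single bond, and N9-N6 drops to a single bond too. N3-N6 is drawn as a double bond on both sides of the arrow. The product carries no formal charges: N9 has three single bonds, to the aryl group, N6 and C5. C8 now holds its methyl group, the methylene group, C5 and N3, while C5 holds its hydrogen, the methylene group, C8 and N9. The ring of three carbons is still there in the product, sharing C5-C8 with the new ring that holds the nitrogens.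

At the saddle point the reacting atoms N9, N6, N3, C8 and C5 form a ring of five atoms. How far have N9-C5 and N3-C8 come at that point?

A bond's progress is the share made of its change in Wiberg bond order from end to end of the path; the energies, electronic, in the gas phase, at B3LYP-D3(BJ)/def2-SVP, count from the complex of the two partners. 16.0 kcal/mol is the barrier, -46.7 kcal/mol the reaction energy. The saddle point in numbers: N9-C5 2.27 Å (bond order 0.24) and N3-C8 2.23 Å (bond order 0.26). The 434 steps of its class, computed alike, have a median of 35% for how far the two forming bonds have come at the saddle point, and eight of ten lie between 26% and 39%; here it is 25% on the mean: this step lies at the lower edge of that span. Cut in two at their median reaction energy, -21.0 kcal/mol, these steps part so: the more downhill half has its saddle points at a median of 34%, the other half at 37%: in this class the bonds have come less far at the saddle points of the more downhill steps; this step is of the more downhill half. Three classes computed alike, in the order of their median reaction energies, each with that median and with the median of how far the bonds have come at its saddle points: an epoxidation of an alkene by a peracid (the Prilezhaev reaction), 120 steps: -52.6 kcal/mol, 28%; this step's class, 434 steps: -21.0 kcal/mol, 35%; a loss of carbon monoxide from a pyrrole-2,3-dione to an imidoylketene, 49 steps: +39.7 kcal/mol, 75%. At the more reliable ωB97M-V/def2-TZVP the median reaction energy for the loss of carbon monoxide from a pyrrole-2,3-dione to an imidoylketene would be about +31 kcal/mol in place of +39.7 kcal/mol.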